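`CC(C)/[CH:6]=[S+:1]/[O-:9].C1CC([CH:5]=[CH2:3])C1>>CC(C)[C@@H:6]1[S:1][O:9][C@H:5](C2CCC2)[CH2:3]1`

`CC(C)/[CH:6]=[S+:1]/[O-:9].Brc1ccc([CH:5]=[CH2:3])cc1>>CC(C)[C@H:6]1[S:1][O:9][C@@H:5](c2ccc(Br)cc2)[CH2:3]1`

Each of the two reactions drawn here, read from left to right, is a 1,3-dipolar cycloaddition of a sulfine (a thiocarbonyl oxide) to an alkene.

The single change between the two structures is the group on C5: a cyclobutyl ring in the cyclobutyl member, a 4-bromophenyl ring in the 4-bromophenyl member. The sulfine is the same in both reactions. Its carbon C6 carries one hydrogen and an isopropyl group and is double-bonded to S1, and S1 in turn carries O9; as drawn, S1 holds a formal positive charge and O9 a formal negative charge. The second molecule is a terminal alkene in each member: C3 is its methylene end, and C5 is the substituted end, bearing one hydrogen and the varied group. In the cyclobutyl member that group is a saturated four-membered ring joined to C5 through one of its carbons; in the 4-bromophenyl member it is a benzene ring joined to C5, with bromine at the para position. Two bonds form in each reaction: C6-C3 joins the carbon of the sulfine to the methylene end of the alkene, and O9-C5 joins the oxygen of the sulfine to the substituted end. In the same step C6-S1 drops to a single bond, and C3-C5 drops to a single bond. The varied group sits directly on C5, an atom that receives one of the new bonds. Each product is a neutral saturated ring of five atoms, running S1, O9, C5, C3, C6 and back to S1, with the isopropyl group on C6 and the varied group on C5.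

At 1.0 kcal/mol or less a gap counts as too close to call; the two barriers have one kind of zero: the separated molecules; both levels are asked on one set of geometries, optimised at B3LYP-D3(BJ)/def2-SVP; the kind of energy and the medium stay the same throughout: electronic energy, in the gas phase. The barriers at B3LYP-D3(BJ)/def2-SVP are 6.7 kcal/mol for the cyclobutyl member and 3.9 kcal/mol for the 4-bromophenyl member; the 4-bromophenyl member's is the lower by 2.8 kcal/mol. The cyclobutyl member's barrier stands at 17.7 kcal/mol and the 4-bromophenyl member's at 15.5 kcal/mol at ωB97M-V/def2-TZVP; the 4-bromophenyl member's is the lower by 2.2 kcal/mol. Set against B3LYP-D3(BJ)/def2-SVP, ωB97M-V/def2-TZVP moves the cyclobutyl member's barrier by +11.0 kcal/mol and the 4-bromophenyl member's by +11.6 kcal/mol; taken as the 4-bromophenyl member's barrier less the cyclobutyl member's, the gap is -2.8 kcal/mol at B3LYP-D3(BJ)/def2-SVP and -2.2 kcal/mol at ωB97M-V/def2-TZVP, a move of 0.6 kcal/mol. Among 436 counted pairs that 356 reactions of the class form, barriers move by 11.6 kcal/mol in the median, gaps by 0.7 kcal/mol, each taken without its sign; in eight of ten pairs the gap moves by 1.1 kcal/mol at most; among the 297 pairs with a called gap at B3LYP-D3(BJ)/def2-SVP the order is the same at ωB97M-V/def2-TZVP for 249, the other way round for none and too close to call for 48; the count holds this pair too. For a further pair of this class, what the gap is at B3LYP-D3(BJ)/def2-SVP serves as the estimate at ωB97M-V/def2-TZVP, and 1.1 kcal/mol is what eight of ten keep within; a single barrier is another matter: its median move, 11.6 kcal/mol, is at least twice the gap's, 0.7 kcal/mol; how true either level is lies outside these numbers. This pair's gap moves by 0.6 kcal/mol, within the 1.1 kcal/mol that eight of ten keep; the 4-bromophenyl member has the lower barrier at B3LYP-D3(BJ)/def2-SVP and at ωB97M-V/def2-TZVP alike: the order holds.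

How often such an estimate holds was counted on some computed cases of the class; for further cases it may hold less often.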